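`O=[c:7]1[o:6][c:2](-c2ccc(Cl)cc2)[n:5][s:4]1`

A: C7 carries the exocyclic carbonyl oxygen, with S4 and O6 as its ring neighbours. C2 carries the chlorophenyl group, with N5 and O6 as its ring neighbours. N5 is bonded to S4, which closes the ring.

B: Show me the step as drawn.

A: The step is `O=[c:7]1[o:6][c:2](-c2ccc(Cl)cc2)[n:5][s:4]1>>O=[C:7]=[O:6].Clc1ccc([C:2]#[N+:5][S-:4])cc1`.

B: What is it called?

A: As drawn, from left to right, this step is a loss of carbon dioxide from a 1,3,4-oxathiazol-2-one to a nitrile sulfide.

B: Which bonds break?

A: C2-O6 and S4-C7 break. O6 and C7 leave with the exocyclic oxygen as carbon dioxide. C2, N5 and S4 stay on the chlorophenyl group as the nitrile sulfide.

B: What would one expect from the structures alone?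

A: The forecaster reasoned that S4-C7 was the weak link, a long bond from the carbonyl carbon to a soft, large sulfur. That sulfur should accept negative charge readily as the terminal atom of the dipole. C2-O6 should be shorter and stronger, and its cleavage should be coupled to building the triple bond between C2 and N5.

B: Which bond should move first, then?

A: S4-C7 should stretch ahead of C2-O6. The forecaster pictured one stage through a single transition state with no intermediate.

B: And where should that transition state sit?

A: The nitrile sulfide should be a high-energy dipole, and carbon dioxide should only partly compensate for it. The step would then cost energy, and the transition state would resemble the products and lie late. The forecaster also guessed a figure for the barrier.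

B: Then let us follow the path.

A: Unless something else is named, an energy here is an electronic energy at B3LYP-D3(BJ)/def2-SVP in the gas phase, and a barrier is counted from the minimum at the reactant end of the path. Bond orders are Wiberg bond orders in the IAO basis. The two bonds to watch are C2-O6 and S4-C7: 2% into the stretch of the path in which the bonds change, the electronic energy at B3LYP-D3(BJ)/def2-SVP in the gas phase stands at 6.1 kcal/mol above the minimum at the reactant end of the path; C2-O6 is 1.45 Å long (bond order 0.96), S4-C7 is 1.85 Å long (0.97).

B: Where does the transition state lie?

A: The transition state comes at 49% of the stretch of the path in which the bonds change. The blind forecast that the transition state would be late holds: judged by how far the bond changes have come at the transition state, 62% on average (under 40% early, over 60% late), the transition state is late; the per cent of the stretch says where it lies on the way, which is another measure.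

B: What do the two bonds look like just past it?

A: Back to C2-O6 and S4-C7: 50% into the stretch of the path in which the bonds change, the electronic energy at B3LYP-D3(BJ)/def2-SVP in the gas phase stands at 34.2 kcal/mol above the minimum at the reactant end of the path; C2-O6 is 2.06 Å long (bond order 0.26), S4-C7 is 2.21 Å long (0.50). At 50% of that stretch the path is not yet at its end: the energy there lies 25.5 kcal/mol above the minimum at the product end of the path. The calculation has a reaction energy of 8.7 kcal/mol in electronic energy between the minima at the two ends of the path at B3LYP-D3(BJ)/def2-SVP in the gas phase.

B: Do the bonds change together or one after the other?

A: The blind forecast that S4-C7 would change before C2-O6 along the path does not hold: along the path S4-C7 lags behind C2-O6. C2-O6 reaches half of its change at 33% of the stretch of the path in which the bonds change, and S4-C7 reaches half of its change at 48% of that stretch.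

B: How many stages does the path have?

A: The blind forecast that the path would run in one stage holds: the path has a single stage.

B: How high is the barrier?

A: With the energies taken at the second level, the calculation gives a barrier of 42.0 kcal/mol in electronic energy above the minimum at the reactant end of the path at ωB97M-V/def2-TZVP//B3LYP-D3(BJ)/def2-SVP in the gas phase. On the path's own level it comes out as a barrier of 34.2 kcal/mol in electronic energy above the minimum at the reactant end of the path at B3LYP-D3(BJ)/def2-SVP in the gas phase. The blind forecast of 32.0 kcal/mol for the barrier in electronic energy above the minimum at the reactant end of the path at B3LYP-D3(BJ)/def2-SVP in the gas phase came out 2.2 kcal/mol too low. With the geometries unchanged, a better level, ωB97M-V/def2-TZVP, gives this step a reaction energy of +17.8 kcal/mol.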